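`COc1ccc([CH2:4][C:2][Cl:6])cc1`

H4-C2 and H4-C4 are the two bonds to settle in `COc1ccc([CH2:4][C:2][Cl:6])cc1>>COc1ccc(/[CH:4]=[CH:2]\[Cl:6])cc1`. As drawn, from left to right, this step is a 1,2-shift of hydrogen in a singlet carbene.

Which of the two is new and which is gone? On the product side the former H4 stands on C2, so H4-C2 is the new bond, and H4-C4 is lost. H4 passes from C4 to the neighbouring carbon C2.

What is the molecule on the left? `COc1ccc([CH2:4][C:2][Cl:6])cc1` is a carbene: C2 carries two bonds, one to Cl6 and one to C4, and nothing else. C4 is a methylene carbon holding H4, a second hydrogen and a benzene ring. That ring bears a methoxy group para to C4.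

What is the molecule on the right? `COc1ccc(/[CH:4]=[CH:2]\[Cl:6])cc1` is an alkene whose two carbons are C4 and C2. C4-C2 rises to a double bond. C2 holds Cl6 and the former H4, and C4 holds one hydrogen and the ring.

How do the two groups stand across that double bond? As drawn, the ring on C4 and Cl6 on C2 are cis.

By reaction energy is meant the difference between the reactant and the product, each at its lowest located minimum; one set of geometries, optimised at B3LYP-D3(BJ)/def2-SVP, serves both levels; all energies are electronic energies in the gas phase. From B3LYP-D3(BJ)/def2-SVP to ωB97M-V/def2-TZVP this step's reaction energy goes from -64.9 kcal/mol to -59.6 kcal/mol: a shift of +5.3 kcal/mol. In this class, with 117 steps counted, the same change of level shifts the reaction energy by +3.7 kcal/mol in the median, by +2.6 kcal/mol to +5.4 kcal/mol in eight of ten; this step, one of those counted, lies inside that span. For a further step in this class, its reaction energy at B3LYP-D3(BJ)/def2-SVP plus 3.7 kcal/mol stands for the one at ωB97M-V/def2-TZVP, allowing 1.7 kcal/mol (how far that span reaches from its median); what the margin covers is the shift's spread among the counted steps, not the error of either level. This step by the rule: -64.9 kcal/mol plus 3.7 kcal/mol comes to -61.2 kcal/mol; the calculation at ωB97M-V/def2-TZVP has -59.6 kcal/mol, 1.6 kcal/mol away, inside the margin.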